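A: How high is the barrier for this step?

B: Take the drawing first, an iron complex with a partner that carries two aldehyde groups. `O=Cc1c[nH]c(-c2nc([CH:4]=[O:1])c[nH]2)n1.[FeH2:3]<-1<-2(<-[P](CC[NH:6]1CC[P:5]2(c1ccccc1)c1ccccc1)(c1ccccc1)c1ccccc1)<-[C-]#[O+]>>[FeH+:3]<-1<-2(<-[P](CC[NH:6]2CC[P:5]1(c1ccccc1)c1ccccc1)(c1ccccc1)c1ccccc1)<-[C-]#[O+].O=Cc1c[nH]c(-c2nc([CH2:4][O-:1])c[nH]2)n1`

A: What kind of step is this?

B: In kind, the step is a hydride transfer from iron to a carbonyl carbon, which gives an ion pair. In the end form, the drawing puts a positive charge on Fe3 and a negative charge on O1.

A: Where do the shapes and energies come from?

B: The origin of the coordinates and energies is a neural network potential named OrbMol v2.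

A: Good. What sits on the metal?

B: The ligands on Fe3 at the start include carbon monoxide and an amine pincer with two diphenylphosphino arms. Fe3 also carries H3a and H3b, and N6 carries H6. Ethylene links join N6 to each phosphorus atom, and P5 is one of these.

A: And the partner?

B: Its imidazole rings are joined directly, and each ring bears an aldehyde group. C4 and O1 belong to one of these groups.

A: Which atoms move?

B: By the drawing, C4-H3a forms while Fe3-H3a breaks.

A: The drawing leaves some things open. Do the two molecules meet before the step?

B: The two drawn molecules form a single complex at the start.

A: What does the saddle point look like around H3a?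

B: At the saddle point C4-H3a is 1.62 Å. Fe3-H3a measures 1.62 Å in the transition state.

A: Does H6 reach O1 there?

B: O1···H6 is 1.73 Å at the saddle point. At the transition state N6-H6 measures 1.03 Å. O1-C4 is 1.25 Å at the saddle.

A: And the other bonds to iron?

B: Fe3-N6 stands at 2.07 Å at the saddle point. At the saddle point Fe3-P5 is 2.20 Å. Fe3-H3b measures 1.55 Å in the transition state.

A: Does H3a let go of Fe3 after the step?

B: At the end H3a still bridges to Fe3, a contact that is not drawn.

A: Do the two products drift apart?

B: At the end H6 is still on N6 and holds O1, and the two ions lie together as a pair.

A: Can we compare distances at the two ends?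

B: Bond lengths at the start and the end are left out, as too few were checked.

A: Which energies do we use, and which spin state?

B: OrbMol v2 was fitted to ωB97M-V/def2-TZVPD; a small network taught at that level on like steps corrected its electronic energies. All three points were computed with paired spins, as a singlet.

A: Now, the barrier?

B: Barriers are counted from the starting form, as gas-phase electronic energy. The step faces a barrier of 6.1 kcal/mol. Just one starting arrangement and conformer of the partners was followed.

A: And the overall energy change?

B: The end minus the start is 0.5 kcal/mol, too little to call one the lower. The electronic energies include no zero-point energy, while a hydrogen moves in this step.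

A: Does the rest of the cycle come with it?

B: The other steps of the cycle were not computed.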